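I start with the bonds. The starting structure is `C[C:4](=[C:3]=N)[CH:5]=[C:6](C)C`. It has two ways to close up, and I take them one at a time.

On path 1 a single new bond is needed. C6-C3 forms. That joins the ends of the chain C3, C4, C5, C6 into a ring of four carbons. In the drawing C4-C3 drops to a single bond, C4-C5 rises to a double bond, and C6-C5 drops to a single bond. The product is `[H]/N=[C:3]1\[C:4](C)=[CH:5][C:6]1(C)C`. I note the shape of the saddle point too: the reacting atoms form a ring of four atoms.

On path 2 the same four carbons are joined crosswise. C4-C6 forms and C5-C3 forms. That is two new bonds. In the drawing C4-C3 drops to a single bond and C6-C5 drops to a single bond. The product is `[H]/N=[C:3]1/[C:4]2(C)[CH:5]1[C:6]2(C)C`, a bicycle of two three-membered rings that share one edge. The nitrogen stays doubly bonded to C3 in both products.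

Now my questions. How far has each new bond come at its saddle point? On path 2, which of the two new bonds has come further? How high is each barrier? What does C6 carry in each transition state?

I need a convention for bond orders and charges: by bond order is meant the Wiberg bond order in the IAO basis, by charge the IAO charge, at B3LYP-D3(BJ)/def2-SVP.

Path 1 comes up now. In the calculation, C6-C3 has covered 42% of the way to its product bond order at the transition state of path 1. There is only this one bond to follow here, and I move on.

Path 2 has two bonds to follow. At its saddle point C4-C6 has covered 40% of the way to its product bond order at the transition state of path 2, while C5-C3 has covered 78% of the way to its product bond order. As for the sequence, C5-C3 is further along than C4-C6 at the transition state of path 2. For the place of each saddle point along its path I note that the transition state is central in both paths.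

Now the energies. I fix the convention once: unless something else is named, an energy here is an electronic energy at ωB97M-V/def2-TZVP on geometries from B3LYP-D3(BJ)/def2-SVP in the gas phase, and a barrier is counted from the minimum at the reactant end of the path.

Both paths leave the same minimum, and I can set the barriers side by side. The computed result is that going from path 1 to path 2 raises the barrier in electronic energy above the minimum at the reactant end of the path at ωB97M-V/def2-TZVP//B3LYP-D3(BJ)/def2-SVP in the gas phase by 24.9 kcal/mol, from 36.4 kcal/mol to 61.3 kcal/mol. The verdict comes next: path 1 is favoured over path 2, of the paths computed.

What lies at the far end of each path? Between the minima, the reaction energy in electronic energy between the minima at the two ends of the path at ωB97M-V/def2-TZVP//B3LYP-D3(BJ)/def2-SVP in the gas phase on path 2, 16.9 kcal/mol, is higher than that on path 1, -4.4 kcal/mol.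

I also check the barriers on the level of the geometries themselves. Path 1 has a 35.6 kcal/mol barrier in electronic energy above the minimum at the reactant end of the path at B3LYP-D3(BJ)/def2-SVP in the gas phase on path 1. Path 2 has a 59.7 kcal/mol barrier in electronic energy above the minimum at the reactant end of the path at B3LYP-D3(BJ)/def2-SVP in the gas phase on path 2.

What sets the two transition states apart in charge? C3 bears the nitrogen, and I look there. The optimised saddle points carry 0.19 e on C3 at the transition state of path 1 and 0.16 e on C3 at the transition state of path 2. C6 bears the two methyl groups and takes a new bond on both paths. For that atom, the charge on C6 at the transition state of path 1, 0.02 e, is more negative than that at the transition state of path 2, 0.10 e.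

Does the charge on C6 go along with the barrier here?

In this pair the lower barrier in electronic energy above the minimum at the reactant end of the path at ωB97M-V/def2-TZVP//B3LYP-D3(BJ)/def2-SVP in the gas phase goes with the less positive charge on C6 at the transition state.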